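`F/[CH:5]=[CH:7]/[CH:2]=[CH2:3].[CH2:6]=[CH2:4]`

The one substituent on any reacting atom is a fluorine on C5, at one end of the four-carbon chain; C3 at the other end of that chain and C6 and C4 of the partner carry hydrogen alone: `F/[CH:5]=[CH:7]/[CH:2]=[CH2:3].[CH2:6]=[CH2:4]>>F[C@@H:5]1[CH:7]=[CH:2][CH2:3][CH2:6][CH2:4]1`. As drawn, from left to right, this step is a Diels-Alder reaction. On the left stand two molecules: a fluorinated butadiene, `F/[CH:5]=[CH:7]/[CH:2]=[CH2:3]`, with the fluorine and C2 drawn trans across C7-C5, and ethene, `[CH2:6]=[CH2:4]`. On the right stands one molecule, the fluorinated cyclohexene `F[C@@H:5]1[CH:7]=[CH:2][CH2:3][CH2:6][CH2:4]1`, with a six-membered ring. Two bonds are new on the product side: C3-C6 and C5-C4, each joining an end of the chain to a carbon of ethene. Of the old double bonds, C7-C5 drops to a single bond, C3-C2 drops to a single bond, and C6-C4 drops to a single bond. C2-C7 rises to a double bond, the one double bond of the ring. C5, a double-bond carbon on the left, is a stereocentre on the right, drawn as one mirror form. In this class two molecules become one; for both reaction energies the reactant side's energy is taken off the product side's: a difference between the separate, relaxed molecules of the two sides; geometries, harmonic frequencies and energies are all computed at B3LYP-D3(BJ)/def2-SVP in the gas phase. This step's reaction energy: -48.7 kcal/mol in electronic energy, -42.4 kcal/mol with zero-point energy; the correction is +6.3 kcal/mol. Joining two molecules into one turns part of their free motion into vibrations; each vibration holds zero-point energy even at absolute zero, and the product side carries more of that energy. Over 22,029 computed steps of every class in which two molecules become one (up to 28 non-hydrogen atoms), the median correction is +4.5 kcal/mol, four in five from +3.4 kcal/mol to +5.6 kcal/mol; a step of an unknown class can go by this: add 4.5 kcal/mol to its electronic reaction energy, give or take 1.1 kcal/mol. That count is mostly of cycloadditions, though, and a whole class of any kind can lie outside its margin. In this class by itself 4,083 steps are counted: a median correction of +5.1 kcal/mol, with four in five from +3.6 kcal/mol to +5.6 kcal/mol; this step lies over that range. With the class known, add 5.1 kcal/mol to a further step's electronic reaction energy to get the one with zero-point energy, with a margin of 1.5 kcal/mol, as far as that range reaches from the median; such a margin covers the correction alone and says nothing of how accurate either reaction energy is. Worked on this step, the rule by the count of molecules gives -44.2 kcal/mol; computed: -42.4 kcal/mol; 1.8 kcal/mol apart, outside the count's margin of 1.1 kcal/mol. With the class known, -48.7 kcal/mol plus 5.1 kcal/mol comes to -43.6 kcal/mol, which leaves 1.2 kcal/mol to the computed -42.4 kcal/mol, inside the class's margin of 1.5 kcal/mol; on this step the class's rule is the closer of the two; since the class's margin is the longer side of the class's range, a step beyond the end nearer the median can still lie inside that margin.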